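`C/[CH:2]=[CH:6]/[CH2:4][O:1]/[CH:7]=[CH:3]\C1CCCC1`

Let us begin with the ring of six atoms in which the bonds change: C2, C6, C4, O1, C7 and C3, taken in that sequence round the ring, with C3 joining back onto C2 in the course of the step. Here is the reaction as we draw it on the board: `C/[CH:2]=[CH:6]/[CH2:4][O:1]/[CH:7]=[CH:3]\C1CCCC1>>C[C@@H:2]([CH:6]=[CH2:4])[C@H:3](C1CCCC1)[CH:7]=[O:1]`. The step drawn here, read from left to right, is a Claisen-type [3,3]-sigmatropic rearrangement of an allyl vinyl or allyl aryl ether, sulfide or amine.

One molecule stands on the left and one on the right, so we can read the whole change off the two drawings. In the reactant, O1 sits between two carbons. On one side stands C4, a methylene carbon joined to C6, and C6 is double-bonded to C2, which carries the methyl group. On the other side stands C7, double-bonded to C3, which carries the cyclopentyl group. C2 and C3 share no bond on the left. On the right they do, so C3-C2 is the new bond, and O1-C4 breaks. The other four bonds of the ring change order: C7-O1 rises to a double bond, C4-C6 rises to a double bond, C3-C7 drops to a single bond and C6-C2 drops to a single bond. What we have on the right is an aldehyde at C7 and a vinyl group, made of C6 and C4, on C2. C2 and C3 are drawn as stereocentres.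

Three things are open for us. Where on the path does the transition state lie? How high is the barrier? And do C3-C2 and O1-C4 change together, or one after the other?

We need two conventions on the board now. What follows is electronic energy at B3LYP-D3(BJ)/def2-SVP in the gas phase wherever nothing else is named, with each barrier counted from the minimum at the reactant end of the path. The bond orders are of Wiberg's kind, in the IAO basis and the charges are IAO charges.

We take the location of the saddle point to begin with. The transition state lies at 40% of the stretch of the path in which the bonds change, and judged by how far the bond changes have come, the transition state is central. At the transition state the reacting atoms form a chair. The two bonds to watch in this ring are C3-C2, the new one, and O1-C4, the old one, and we read both at this saddle point. At 40% of the stretch of the path in which the bonds change the electronic energy at B3LYP-D3(BJ)/def2-SVP in the gas phase is 26.6 kcal/mol above the minimum at the reactant end of the path, with C3-C2 at 2.46 Å (bond order 0.28), O1-C4 at 2.01 Å (0.37).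

Now the height we asked about. The calculation gives the step a barrier in electronic energy above the minimum at the reactant end of the path at B3LYP-D3(BJ)/def2-SVP in the gas phase that comes to 26.6 kcal/mol. Beside it stands a barrier in electronic energy above the minimum at the reactant end of the path at ωB97M-V/def2-TZVP//B3LYP-D3(BJ)/def2-SVP in the gas phase that comes to 32.9 kcal/mol.

Now the sequence of the two bonds. Along the path O1-C4 changes before C3-C2. We can place each one on the path: O1-C4 is half changed at 33% of the stretch of the path in which the bonds change, and C3-C2 is half changed at 57% of that stretch. Does the path pause anywhere between these two changes? The path runs in one stage.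

Next we walk on toward the right-hand side of the board and look again at C3-C2 and O1-C4, now with the aldehyde and the vinyl group in mind. At 97% of the stretch of the path in which the bonds change the electronic energy at B3LYP-D3(BJ)/def2-SVP in the gas phase is 0.5 kcal/mol above the minimum at the reactant end of the path, with C3-C2 at 1.72 Å (bond order 0.87), O1-C4 at 2.53 Å (0.03). At 97% of that stretch the path is not yet at its end: the energy there lies 13.2 kcal/mol above the minimum at the product end of the path. The step has a reaction energy in electronic energy between the minima at the two ends of the path at B3LYP-D3(BJ)/def2-SVP in the gas phase that comes to -12.7 kcal/mol.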